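Bonds to account for in `CC[C:6]1=[CH:9][N:2](C(=O)OC)[CH2:3]1>>CC[C:6](/[CH:9]=[N:2]/C(=O)OC)=[CH2:3]`: N2-C3 breaks. N2-C9 rises to a double bond, C6-C3 rises to a double bond, and C9-C6 drops to a single bond. As drawn, from left to right, this step is a ring opening of N-acyl-2-azetines to N-acyl-1-azadienes.

The reactant is a four-membered ring. Around the reacting atoms: an ethyl group on C6, the methoxycarbonyl group on N2, one hydrogen on C9, and C3 is a methylene. In the product the open chain runs C3, C6, C9, N2, with the ethyl group still on C6 and the methoxycarbonyl group still on N2.

Open questions, for later me: how long is N2-C3 at the saddle point? How far has its breaking gone there, and where do the other three bonds stand? Does N2 take up charge as the bond goes? How high is the climb, and where does the step end?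

By bond order is meant the Wiberg bond order in the IAO basis, by charge the IAO charge, at B3LYP-D3(BJ)/def2-SVP.

Start with the breaking bond: the reactant has an N2-C3 distance of 1.48 Å at the reactant end of the path, and the saddle point has an N2-C3 distance of 2.05 Å at the transition state. N2-C3 has covered 46% of the way to its product bond order, with a bond order of 0.56 for N2-C3. For the other bonds on my list, the saddle point has a bond order of 1.36 for N2-C9, a bond order of 1.30 for C6-C3 and a bond order of 1.50 for C9-C6. The transition state is central, and along the path the bonds change in one stage.

Now charge, at the two ends of the breaking bond. On the nitrogen end, the calculation has -0.18 e on N2 at the reactant end of the path and -0.27 e on N2 at the transition state. On the carbon end, it has -0.13 e on C3 at the reactant end of the path and -0.11 e on C3 at the transition state.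

Now the energy. Unless the sentence names something else, read every energy as free energy (low modes after Grimme, 1 atm) at ωB97M-V/def2-TZVP on geometries from B3LYP-D3(BJ)/def2-SVP in the gas phase and every barrier as measured from the reactant at its lowest located minimum. The climb to this saddle point comes out as a 35.6 kcal/mol barrier above the reactant at its lowest located minimum, in free energy (low modes after Grimme, 1 atm) at ωB97M-V/def2-TZVP//B3LYP-D3(BJ)/def2-SVP in the gas phase. The step ends with a -13.8 kcal/mol reaction energy between the reactant and the product, each at its lowest located minimum, in free energy (low modes after Grimme, 1 atm) at ωB97M-V/def2-TZVP//B3LYP-D3(BJ)/def2-SVP in the gas phase.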